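`C[C:9]1(C)[CH:4]=[CH:8][C:1](c2c(F)c(F)c(F)c(F)c2F)=[CH:5][S:6]1`

What happens to the barrier of this ring opening when the group on C1 changes from ethyl to pentafluorophenyl?

Let us draw the pentafluorophenyl member on the board: `C[C:9]1(C)[CH:4]=[CH:8][C:1](c2c(F)c(F)c(F)c(F)c2F)=[CH:5][S:6]1>>C[C:9](C)=[CH:4]/[CH:8]=[C:1](/c1c(F)c(F)c(F)c(F)c1F)[CH:5]=[S:6]`. Beside it goes the ethyl member: `CC[C:1]1=[CH:5][S:6][C:9](C)(C)[CH:4]=[CH:8]1>>CC/[C:1]([CH:5]=[S:6])=[CH:8]/[CH:4]=[C:9](C)C`. The reactant in each case is a six-membered ring with one sulfur atom in it. Walking around that ring, we pass S6, C5, C1, C8, C4 and C9, and then return to S6. C9 carries two methyl groups, and each of C4, C5 and C8 carries a hydrogen. All of this is common to the two molecules.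

The bond that breaks is S6-C9, and the ring opens there to give a chain. In the drawn product, S6-C5 rises to a double bond, and so does C9-C4. C8-C1 also rises to a double bond, while C4-C8 and C1-C5 each drop to a single bond.

Now the one change. The ethyl group is a two-carbon chain. The pentafluorophenyl group is a six-carbon ring with fluorine on each of its five free positions. Either group stands on C1, and C1 is bonded to neither S6 nor C9. C5 lies between C1 and S6, while C8 and C4 lie between C1 and C9. We have changed a group away from the breaking bond, on an atom whose two ring bonds swap between double and single.

That leaves us some questions. Does a group at this spot reach the barrier at all? In which direction, and by how much? What do the two transition states look like, side by side? And where does each step end?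

We need energies now. Throughout, the level is ωB97M-V/def2-TZVP//B3LYP-D3(BJ)/def2-SVP in the gas phase and the energies are given in electronic energy, unless something else is named; a barrier is counted from the reactant at its lowest located minimum. For the opening of the ring, going from the ethyl member to the pentafluorophenyl member lowers the barrier in electronic energy above the reactant at its lowest located minimum at ωB97M-V/def2-TZVP//B3LYP-D3(BJ)/def2-SVP in the gas phase by 1.2 kcal/mol, from 32.9 kcal/mol to 31.7 kcal/mol.

Next we look at the transition states. For what comes now, the charges are IAO charges and the bond orders are of Wiberg's kind, in the IAO basis, at B3LYP-D3(BJ)/def2-SVP. Our attention goes straight to the breaking bond, S6-C9, and to the two atoms it joins. How far has that bond come in each member, and what charges do S6 and C9 carry there? On these counts, the two members are about the same in the share of its change in bond order that S6-C9 has made, the charge on S6 and the charge on C9, all at the transition state. And where on the path do the saddle points stand? In the calculation, the transition state is late in both members.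

Then we turn to the end of the step, the open chain, with the group still on C1. From ring to open chain, the reaction energy in electronic energy between the separate, relaxed molecules of the two sides at ωB97M-V/def2-TZVP//B3LYP-D3(BJ)/def2-SVP in the gas phase for the ethyl member, 17.5 kcal/mol, and that for the pentafluorophenyl member, 18.0 kcal/mol, are about the same.

We add one line on the board beside the two barriers: the barrier in electronic energy above the reactant at its lowest located minimum at B3LYP-D3(BJ)/def2-SVP in the gas phase for the ethyl member, 24.5 kcal/mol, and that for the pentafluorophenyl member, 24.1 kcal/mol, are about the same.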